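Two adjacent carbonyl groups and a ring oxygen stand at the reacting atoms of the step `c1cncc(-c2cccc([C:1]3=[CH:9][C:4](=[O:6])[C:10](=[O:2])[O:8]3)c2)c1>>c1cncc(-c2cccc([C:1]([CH:9]=[C:4]=[O:6])=[O:8])c2)c1.[C-:10]#[O+:2]`. As drawn, from left to right, this step is a loss of carbon monoxide from a furan-2,3-dione to an alpha-oxoketene.

The reactant `[O:6]=[C:4]1[CH:9]=[C:1](c2cccc(-c3cccnc3)c2)[O:8][C:10]1=[O:2]` is a five-membered ring of four carbons and one oxygen, O8. Within it, C10 is a carbonyl carbon that carries O2 and is bonded to O8 on one side and to C4 on the other. C4, likewise a carbonyl carbon, carries O6. C9 bears one hydrogen and is joined to C1 by the ring's carbon-carbon double bond. C1 carries a phenyl ring, and that phenyl ring has a pyridine ring in the meta position.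

The product side holds two molecules. One is `[O:6]=[C:4]=[CH:9][C:1](=[O:8])c1cccc(-c2cccnc2)c1`, an open chain in which C1 is a ketone carbon, C4 is the central carbon of a ketene, and C9 stands between them. The other is `[C-:10]#[O+:2]`, carbon monoxide, made up of C10 and O2. Two bonds break, O8-C10 and C10-C4, and these are the two bonds that tie C10 into the ring. No pair of atoms that is unbonded on the left is bonded on the right. What is new on the product side lies in the drawn bond multiplicities. O8-C1 rises to a double bond, which makes O8 the ketone oxygen. C4-C9 rises to a double bond, C9-C1 drops to a single bond, and C10-O2 rises to a triple bond.

Throughout this class one molecule becomes two; energies, geometries and harmonic frequencies alike come from B3LYP-D3(BJ)/def2-SVP, gas phase; both reaction energies are differences between the separate, relaxed molecules of the two sides, product side less reactant side. The electronic reaction energy of this step, 22.2 kcal/mol, becomes 17.8 kcal/mol with zero-point energy: the correction amounts to -4.4 kcal/mol. The correction is a change in zero-point energy, the energy that every vibration keeps even at absolute zero: where one molecule splits, some of its vibrations turn into translation and rotation of the two parts, which takes from the product side's zero-point energy. Over 8,144 computed steps of every class in which one molecule becomes two (up to 24 non-hydrogen atoms), the middle one of the corrections is -3.8 kcal/mol; four in five stay between -5.0 kcal/mol and -2.4 kcal/mol; for a step whose class is not counted, that gives: electronic reaction energy less 3.8 kcal/mol, margin 1.4 kcal/mol. Narrowed to this class (350 counted steps) the median correction is -4.3 kcal/mol and four in five fall between -4.5 kcal/mol and -3.9 kcal/mol; the step told here stands inside that range. The class's rule gives a further step's reaction energy with zero-point energy as its electronic reaction energy less 4.3 kcal/mol, give or take 0.4 kcal/mol, as far as that range reaches from the median; both margins are on the correction between the two kinds of energy, neither on the level's own error. Here the rule by the count of molecules yields 18.4 kcal/mol and the calculation 17.8 kcal/mol: a gap of 0.6 kcal/mol, inside that rule's margin of 1.4 kcal/mol. With the class's median instead, 22.2 kcal/mol less 4.3 kcal/mol makes 17.9 kcal/mol, 0.1 kcal/mol away from the computed 17.8 kcal/mol, inside the class's margin of 0.4 kcal/mol; of the two the class's rule lands nearer. B3LYP-D3(BJ)/def2-SVP puts this step's electronic reaction energy too high: on the same geometries ωB97M-V/def2-TZVP gives +14.1 kcal/mol.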